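Start with the groups in `COC[C:8]#[C:1][CH2:2][O:5][S@:3](C)=O>>COC[C:8](=[C:1]=[CH2:2])[S@@:3](C)(=O)=[O:5]`. C8 carries the methoxymethyl group and sits on the triple bond to C1. C1 is joined to the methylene carbon C2, and C2 holds O5. O5 is bonded to S3, which bears a methyl group and a further oxygen.

As drawn, from left to right, this step is a [2,3] rearrangement of a propargyl sulfinate to an allenyl sulfone.

As drawn, C8-S3 forms and C2-O5 breaks. C1-C2 rises to a double bond, O5-S3 rises to a double bond as well, and C8-C1 drops to a double bond. C8, C1, C2, O5 and S3 make up a ring of five atoms at the transition state.

From the structures alone, what would the climb look like? The forecaster pictured one compact cyclic shift of these five atoms. Bending the rigid alkyne should add some cost. The forecaster judged the sulfinyl sulfur a willing nucleophile and the carbon-oxygen bond of the ester weak, and it expected these two points to ease the barrier. The forecaster argued that the step would trade a weak carbon-oxygen bond for a strong carbon-sulfur bond and a very strong sulfur-oxygen double bond. Giving up the alkyne for the allene should cost something, but forming the sulfone should outweigh that.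

Convention for these notes: what follows is electronic energy at ωB97M-V/def2-TZVP on geometries from B3LYP-D3(BJ)/def2-SVP in the gas phase wherever nothing else is named, with each barrier counted from the reactant at its lowest located minimum. The saddle point stands at a 24.9 kcal/mol barrier in electronic energy above the reactant at its lowest located minimum at ωB97M-V/def2-TZVP//B3LYP-D3(BJ)/def2-SVP in the gas phase. The blind forecast of 26.0 kcal/mol for the barrier in electronic energy above the reactant at its lowest located minimum at ωB97M-V/def2-TZVP//B3LYP-D3(BJ)/def2-SVP in the gas phase lies 1.1 kcal/mol over the calculated value and counts as a hit.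

Now I walk along the kinds of energy for this one saddle point. Next comes a 24.3 kcal/mol barrier in electronic energy with zero-point energy above the reactant at its lowest located minimum at ωB97M-V/def2-TZVP//B3LYP-D3(BJ)/def2-SVP in the gas phase. One rung on stands a 23.6 kcal/mol barrier in enthalpy above the reactant at its lowest located minimum at ωB97M-V/def2-TZVP//B3LYP-D3(BJ)/def2-SVP in the gas phase. The rung after that has a 26.0 kcal/mol barrier in free energy (harmonic, 1 atm) above the reactant at its lowest located minimum at ωB97M-V/def2-TZVP//B3LYP-D3(BJ)/def2-SVP in the gas phase. Treating the low modes separately brings a 25.3 kcal/mol barrier in free energy (low modes after Grimme, 1 atm) above the reactant at its lowest located minimum at ωB97M-V/def2-TZVP//B3LYP-D3(BJ)/def2-SVP in the gas phase.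

The standard state behind a free energy is the reference concentration at which each dissolved species is counted. On that footing the step has a 26.0 kcal/mol barrier in free energy (harmonic, 1 M) above the reactant at its lowest located minimum at ωB97M-V/def2-TZVP//B3LYP-D3(BJ)/def2-SVP in the gas phase and a 25.3 kcal/mol barrier in free energy (low modes after Grimme, 1 M) above the reactant at its lowest located minimum at ωB97M-V/def2-TZVP//B3LYP-D3(BJ)/def2-SVP in the gas phase.

Now I keep the geometries and change the method. The barrier in electronic energy above the reactant at its lowest located minimum in the gas phase, always with the saddle point and the minima on both sides as optimised at B3LYP-D3(BJ)/def2-SVP, comes to 31.2 kcal/mol at B3LYP-D3(BJ)/def2-SVP, 31.4 kcal/mol at M06-2X/6-31G(d), 20.3 kcal/mol at PBE0-D3(BJ)/def2-TZVP, 25.2 kcal/mol at ωB97X-D/def2-TZVP and 24.9 kcal/mol at ωB97M-V/def2-TZVP. Set against the geometry's own level, the three shifts go as follows. In electronic energy in the gas phase, the change from B3LYP-D3(BJ)/def2-SVP to M06-2X/6-31G(d)//B3LYP-D3(BJ)/def2-SVP moves the barrier, counted from the reactant at its lowest located minimum, by 0.2 kcal/mol, which counts as about the same. In electronic energy in the gas phase, the change from B3LYP-D3(BJ)/def2-SVP to PBE0-D3(BJ)/def2-TZVP//B3LYP-D3(BJ)/def2-SVP lowers the barrier, counted from the reactant at its lowest located minimum, by 10.9 kcal/mol. In electronic energy in the gas phase, the change from B3LYP-D3(BJ)/def2-SVP to ωB97X-D/def2-TZVP//B3LYP-D3(BJ)/def2-SVP lowers the barrier, counted from the reactant at its lowest located minimum, by 6.0 kcal/mol.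

Last comes where the step leads. The step yields a reaction energy in electronic energy between the minima at the two ends of the path at B3LYP-D3(BJ)/def2-SVP in the gas phase that comes to -0.5 kcal/mol. It also carries a reaction energy in electronic energy between the minima at the two ends of the path at ωB97M-V/def2-TZVP//B3LYP-D3(BJ)/def2-SVP in the gas phase that comes to -13.3 kcal/mol. The step has a reaction energy in electronic energy between the separate, relaxed molecules of the two sides at ωB97M-V/def2-TZVP//B3LYP-D3(BJ)/def2-SVP in the gas phase that comes to -15.3 kcal/mol. The blind forecast of -25.0 kcal/mol for the reaction energy in electronic energy between the separate, relaxed molecules of the two sides at ωB97M-V/def2-TZVP//B3LYP-D3(BJ)/def2-SVP in the gas phase lies 9.7 kcal/mol under the calculated value.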